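`CO[C@H:8]1[CH:2]=[CH:3][CH2:4][S:5]1(=O)=O>>CO/[CH:8]=[CH:2]/[CH:3]=[CH2:4].O=[S:5]=O`

`CC(C)(C)[C@@H:8]1[CH:2]=[CH:3][CH2:4][S:5]1(=O)=O>>CC(C)(C)/[CH:8]=[CH:2]/[CH:3]=[CH2:4].O=[S:5]=O`

As drawn, from left to right, either reaction is a cheletropic loss of sulfur dioxide from a 3-sulfolene to a diene.

The single change between the two structures is the group on C8: the methoxy member bears a methoxy group there, joined through its oxygen, and the tert-butyl member a tert-butyl group, joined through its central carbon. Each reactant is a five-membered ring of four carbons and one sulfur. S5 carries two doubly bonded oxygens and is joined to C8 and C4. C2 and C3 complete the ring and share its carbon-carbon double bond. C4 is a methylene carbon, and C8 carries one hydrogen beside the changed group. In both members C8-S5 and C4-S5 break, and no new bond joins atoms that were apart. Along the carbon chain, C8-C2 rises to a double bond, C3-C4 rises to a double bond, and C2-C3 drops to a single bond. The changed group sits on a reacting atom itself, C8, and C4 at the opposite end of the chain bears hydrogens alone. The products are sulfur dioxide, made of S5 and its two oxygens, and an open-chain diene with its carbons in the sequence C8, C2, C3, C4, the changed group on C8 drawn trans to C3 across C8-C2, and a methylene end at C4.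

Electronic energy and the level B3LYP-D3(BJ)/def2-SVP apply to every barrier here; the two barriers have the same kind of zero: the reactant at its lowest located minimum; two barriers that lie 1.0 kcal/mol or less apart count as too close to call; each structure is the one optimised in the gas phase, with the solvent model added by a single-point calculation. In the gas phase the calculation gives 12.6 kcal/mol for the methoxy member and 18.3 kcal/mol for the tert-butyl member, a gap of 5.7 kcal/mol with the methoxy member as the lower. In a conductor-like polarizable continuum model of acetonitrile one finds a barrier of 11.7 kcal/mol for the methoxy member and of 19.1 kcal/mol for the tert-butyl member; the methoxy member's is the lower by 7.4 kcal/mol. The methoxy member's barrier moves by -0.9 kcal/mol from the gas phase to the conductor-like model of acetonitrile, the tert-butyl member's by +0.8 kcal/mol: the gap (the tert-butyl member's barrier less the methoxy member's) goes from +5.7 kcal/mol to +7.4 kcal/mol and so moves by 1.7 kcal/mol. With 397 pairs of 293 reactions of this class counted, a gap moves by 0.7 kcal/mol in the median where a barrier moves by 0.9 kcal/mol (sizes alone), and by 1.5 kcal/mol or less in eight pairs of ten; counted over the 225 pairs whose gap is called in the gas phase: the same order in the conductor-like model of acetonitrile in 173, the other order in 1, too close to call in 51; the count takes in this pair too. As for a further pair of this class, the estimate of the gap in the conductor-like model of acetonitrile is the gap in the gas phase, to within 1.5 kcal/mol in eight cases of ten; against a gap's 0.7 kcal/mol, a barrier's own median move is 0.9 kcal/mol: more, but not twice as much; none of these numbers says how accurate the continuum model is. This pair's gap moves by 1.7 kcal/mol, beyond the allowance of 1.5 kcal/mol; the pair's order holds: the methoxy member has the lower barrier in the gas phase and in the conductor-like model of acetonitrile.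

How often such an estimate holds was counted on some computed cases of the class; for further cases it may hold less often.

With the geometries unchanged, a better level, ωB97M-V/def2-TZVP, gives gas-phase barriers of 26.0 kcal/mol for the methoxy member and 31.0 kcal/mol for the tert-butyl member.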